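The propyl member is drawn as `[N-:2]=[N+:7]=[O:9].CCC[C:5]1=[CH:1]CCCC1>>CCC[C@:5]12CCCC[C@H:1]1[N:2]=[N:7][O:9]2`, and the ethoxycarbonyl member as `[N-:2]=[N+:7]=[O:9].CCOC(=O)[C:5]1=[CH:1]CCCC1>>CCOC(=O)[C@@:5]12CCCC[C@@H:1]1[N:2]=[N:7][O:9]2`.

The pair shown is made of two reactions of a single class: each time, from left to right as drawn, a 1,3-dipolar cycloaddition of nitrous oxide to an alkene.

The single change between the two structures is the group on C5: a propyl group in the propyl member, and an ethoxycarbonyl group, bound through its carbonyl carbon, in the ethoxycarbonyl member. On the left-hand side of each reaction stand two separate molecules: nitrous oxide, with the atom chain N2, N7, O9, and a six-membered carbon ring with the double bond C5-C1, where C5 carries the group and C1 carries a hydrogen. On the right-hand side stands one bicyclic molecule. Two bonds are new there: O9-C5 forms and N2-C1 forms. They close a five-membered ring of C5, C1, N2, N7 and O9, and C5 and C1 belong to both this ring and the six-membered carbon ring. C5-C1 drops to a single bond, and O9-N7 drops to a single bond. The formal charges on N2 and N7 are gone on the right-hand side. In both members and on both sides, the changed group stands directly on C5, an atom whose bonds change. On the right-hand side C5 is also bonded to O9, and the group stands next to C1.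

Reactants and products keep the structures optimised at B3LYP-D3(BJ)/def2-SVP, at whichever level their energy is computed; which member has the lower, that is the more negative, reaction energy is said only for differences above 1.0 kcal/mol; right-hand side less left-hand side, taken between the separate, relaxed molecules of the two sides: that is either member's reaction energy; neither the kind of energy nor the medium changes: each number is an electronic reaction energy in the gas phase.

The reaction energies at M06-2X/def2-TZVP are -10.7 kcal/mol (the propyl member) and -4.4 kcal/mol (the ethoxycarbonyl member): a difference of 6.3 kcal/mol, and the propyl member lies lower.

The propyl member's reaction energy at ωB97M-V/def2-TZVP amounts to -13.5 kcal/mol, the ethoxycarbonyl member's to -7.9 kcal/mol: the propyl member is lower in reaction energy by 5.6 kcal/mol.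

On paper, the ethoxycarbonyl member's reaction forwards and the propyl member's backwards add up to an exchange, whose energy is the ethoxycarbonyl member's reaction energy less the propyl member's.

From M06-2X/def2-TZVP to ωB97M-V/def2-TZVP, -2.8 kcal/mol is the shift of the propyl member's reaction energy and -3.5 kcal/mol that of the ethoxycarbonyl member's; that takes the difference from +6.3 kcal/mol to +5.6 kcal/mol: a change of 0.7 kcal/mol.

From 216 reactions of this class 245 pairs were formed and counted: this change of level shifts a reaction energy by 2.2 kcal/mol and the difference within a pair by 0.2 kcal/mol, median sizes; in eight pairs out of ten the difference changes by at most 0.5 kcal/mol; 173 pairs can be ranked at M06-2X/def2-TZVP, and at ωB97M-V/def2-TZVP the ranking is unchanged in 167, reversed in none and lost, as too close, in 6; the pairs counted for the class include this pair.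

Given a further pair from this class, the difference at M06-2X/def2-TZVP is kept as the estimate at ωB97M-V/def2-TZVP, with 0.5 kcal/mol either way covering eight cases out of ten; the lower member stays the lower in 167 of 173 pairs that can be ranked; single reaction energies are shifted at least twice as much, 2.2 kcal/mol against 0.2 kcal/mol in the median; the counts compare one setting with the other and give no verdict on either level.

Held against that rule, this pair's difference changes by 0.7 kcal/mol, outside the rule's 0.5 kcal/mol; at M06-2X/def2-TZVP as at ωB97M-V/def2-TZVP, the lower reaction energy belongs to the propyl member.

How often such an estimate holds was counted on some computed cases of the class; for further cases it may hold less often.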